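`[Cl:2][C:1][Cl:5].FC[C:6]#[CH:7]>>FC[C:6]1=[CH:7][C:1]1([Cl:2])[Cl:5]`

`[Cl:2][C:1][Cl:5].O=C(C[C:6]#[CH:7])C(F)(F)F>>O=C(C[C:6]1=[CH:7][C:1]1([Cl:2])[Cl:5])C(F)(F)F`

The two reactions shown share their class: either one, taken from left to right as drawn, is an addition of a singlet carbene to an alkyne (a cyclopropene forms).

The fluoro member and the trifluoroacetyl member share one set of reacting atoms. On the left-hand side of each stand two separate molecules: dichlorocarbene, whose divalent carbon C1 carries Cl2 and Cl5, and a terminal alkyne, whose triple bond joins C6 to C7, with a hydrogen on C7 and a methylene carbon on C6. On the right-hand side of each stands one molecule, a cyclopropene, whose three-membered ring consists of C1, C6 and C7. Two bonds are new there: C1-C7 and C1-C6. The link between C6 and C7, a triple bond on the left-hand side, is a double bond on the right-hand side. The drawing shows no bond that is gone altogether. The one group that is changed is the substituent on the methylene carbon: a fluorine atom in the fluoro member, and in the trifluoroacetyl member a trifluoroacetyl group, bonded through its carbonyl carbon. This methylene carbon is bonded to C6 on both sides of each reaction. The changed group therefore stands on no atom whose bonds change, and one methylene carbon separates it from C6.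

The reaction energies compared come from the single level B3LYP-D3(BJ)/def2-SVP, for the gas phase; lower means further towards the negative; at 1.0 kcal/mol or less apart, two reaction energies are too close to call; for both members the reaction energy is taken between the separate, relaxed molecules of the two sides, right-hand side less left-hand side; the structures of reactants and products were optimised once, at B3LYP-D3(BJ)/def2-SVP, and their harmonic frequencies come from that level too; free energy is meant at 298.15 K, with each molecule as an ideal gas at 1 atm; where two molecules become one, the free motion of two is traded for vibration in one, and the entropy so lost puts the reaction energy in free energy above the electronic one.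

In electronic energy the reaction energy of the fluoro member is -72.1 kcal/mol and that of the trifluoroacetyl member -73.0 kcal/mol; the two differ by 0.9 kcal/mol: too close to call.

The fluoro member has a reaction energy of -56.8 kcal/mol in free energy, the trifluoroacetyl member one of -57.9 kcal/mol; the two differ by 1.1 kcal/mol, with the trifluoroacetyl member the lower.

The difference, the trifluoroacetyl member's reaction energy less the fluoro member's, is what a formal exchange would cost or give: the trifluoroacetyl member's reaction forwards together with the fluoro member's backwards.

The fluoro member's reaction energy shifts by +15.3 kcal/mol between electronic energy and free energy; the trifluoroacetyl member's shifts by +15.1 kcal/mol; that takes the difference from -0.9 kcal/mol to -1.1 kcal/mol: a change of 0.2 kcal/mol.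

In this class, where 177 pairs of 135 reactions are counted, the median shift of a reaction energy is 15.8 kcal/mol in size, the median change of a difference 0.5 kcal/mol; eight in ten differences change by 1.0 kcal/mol or less; 79 pairs can be ranked in electronic energy, and in free energy the ranking is unchanged in 53, reversed in none and lost, as too close, in 26; the pairs counted for the class include this pair.

Looking ahead to the next pair of this class, carry the difference in electronic energy over unchanged; eight times out of ten the difference in free energy lies within 1.0 kcal/mol of that; in 53 of the 79 ranked pairs the lower member stays the same; single reaction energies are shifted at least twice as much, 15.8 kcal/mol against 0.5 kcal/mol in the median; the 1.0 kcal/mol reflects how the differences scatter, not how accurate the harmonic treatment is.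

In this pair the difference changes by 0.2 kcal/mol, within the rule's 1.0 kcal/mol; in electronic energy no lower member can be named, while in free energy the trifluoroacetyl member lies lower.

How often such an estimate holds was counted on some computed cases of the class; for further cases it may hold less often.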